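How do I read this step from its structures, and what margin do I keep on a further step of the same class?

Begin with the drawing and with the groups on the reacting atoms: `FC(F)(F)[C:7]#[C:8][CH2:1][O:9][S:4]Cc1ccccc1>>FC(F)(F)[C:7](=[C:8]=[CH2:1])[S@:4](Cc1ccccc1)=[O:9]`. As drawn, from left to right, this step is a [2,3]-sigmatropic rearrangement of a propargylic sulfenate to an allenyl sulfoxide.

Take the left side atom by atom. C7 carries the trifluoromethyl group and is joined to C8 by a triple bond. C8 has no substituent of its own and is singly bonded to C1, a methylene carbon. C1 bears O9, and O9 is singly bonded to S4, a divalent sulfur. S4 carries the benzyl group, a second methylene with a phenyl ring on it, which stands apart from the reacting atoms.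

Now the right side. This molecule is an allene running through C7, C8 and C1, with C1 as its methylene end. C7 is the fully substituted end of the allene: the trifluoromethyl group and the sulfur both sit on it. S4 is a sulfoxide sulfur bearing O9, the benzyl group and C7, and the drawing gives it a defined configuration.

Between the two sides, C7-S4 forms and C1-O9 breaks. C7-C8 drops to a double bond, C8-C1 rises to a double bond, and O9-S4 rises to a double bond. At the transition state, the reacting atoms form a ring of five atoms.

The energies are electronic, in the gas phase; both levels are run on one set of geometries, from B3LYP-D3(BJ)/def2-SVP; a reaction energy is the difference between the reactant and the product, each at its lowest located minimum. This step's reaction energy is -1.1 kcal/mol at B3LYP-D3(BJ)/def2-SVP and -8.3 kcal/mol at ωB97M-V/def2-TZVP: the reaction energy shifts by -7.2 kcal/mol. Over 89 counted steps of this class, the shift has its median at -7.8 kcal/mol; -9.2 kcal/mol to -6.7 kcal/mol holds eight of ten; this step, one of those counted, lies inside that span. As to a further step of the class, take 7.8 kcal/mol off the value at B3LYP-D3(BJ)/def2-SVP, and the result estimates that step's reaction energy at ωB97M-V/def2-TZVP, usually to within 1.4 kcal/mol (how far that span reaches from its median); the margin is on the shift between the two levels alone, not on how accurate either level is. This step by the rule: -1.1 kcal/mol less 7.8 kcal/mol comes to -8.9 kcal/mol; the calculation at ωB97M-V/def2-TZVP has -8.3 kcal/mol, 0.6 kcal/mol away, inside the margin.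

How often such an estimate holds was counted on some computed cases of the class; for further cases it may hold less often.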